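Notes to self on the propene plus enyne pair, reading the drawings before any number. The acceptor is `C#C[C:4](C)=[CH2:5]`. C4 carries a methyl group and an ethynyl group, and C5 is a plain methylene end. The other reactant is `C=CC`, and what separates the two channels is which hydrogens it hands over.

Channel 2, written out as `C[CH:7]=[CH2:6].C#C[C:4](C)=[CH2:5]>>C[C:7]#[CH:6].C#C[CH:4](C)[CH3:5]`: H7 sits on C7 and H6 on C6, the two carbons of the propene double bond. C7-H7 breaks and C6-H6 breaks, while C4-H7 forms and H6-C5 forms. The products are `C#CC` and `C#CC(C)C`.

Channel 1, written out as `C=[CH:7][CH3:3].C#C[C:4](C)=[CH2:5]>>C=[C:7]=[CH2:3].C#C[CH:4](C)[CH3:5]`: H7 again comes off C7, but the second hydrogen, H3, comes from the methyl carbon C3. C7-H7 breaks and C3-H3 breaks, C4-H7 forms and H3-C5 forms. Here the three-carbon product is `C=C=C`, beside the same `C#CC(C)C`. In both channels the reacting atoms form a ring of six atoms at the transition state.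

What would one say from the structures alone? The forecaster reasoned that channel 1 loosens one vinylic and one allylic bond to hydrogen, against two vinylic ones in channel 2. It reasoned that the allylic bond should be the weaker kind, because the neighbouring double bond would stabilise what develops at C3. The forecaster thought that channel 2 would also demand the greater geometric reorganisation of the donor. The forecaster judged that the bonds being broken would count for more than the stability of the three-carbon product, and it expected that channel 1 would have the lower barrier.

Convention before any energy: energies are given in electronic energy at B3LYP-D3/TZVP in the gas phase, unless something else is named, and a barrier is counted from the separate reactants, each as the data set optimised it on its own. The energies are the RGD1 data set's own, at B3LYP-D3/TZVP; the set assigned each saddle point to its reaction with a trained classifier and reports no path followed from any of them at a DFT level; bond orders and charges are ours, at B3LYP-D3(BJ)/def2-SVP on the data set's geometries. On which barrier lies below the other: the blind forecast that channel 1 would have the lower barrier holds: the barrier in electronic energy at B3LYP-D3/TZVP in the gas phase (above the separate reactants, each as the data set optimised it on its own) on channel 2, 58.2 kcal/mol, is higher than that on channel 1, 56.4 kcal/mol. For the size of the gap, the blind forecast of 4.0 kcal/mol for the gap by which channel 1 would lie below the other, both barriers taken in electronic energy at B3LYP-D3/TZVP in the gas phase (above the separate reactants, each as the data set optimised it on its own), came out 2.2 kcal/mol too large.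

Now the geometries, one channel at a time. The saddle point of channel 2 has H6-C5 at 1.26 Å and C4-H7 at 1.40 Å and C6-H6 at 1.50 Å and C7-H7 at 1.32 Å at the transition state of channel 2. For channel 1 the optimised structure has H3-C5 at 1.22 Å and C4-H7 at 1.51 Å and C3-H3 at 1.63 Å and C7-H7 at 1.25 Å at the transition state of channel 1.

To talk about how far bonds have changed I need a definition: bond orders are Wiberg bond orders in the IAO basis, at B3LYP-D3(BJ)/def2-SVP on the data set's geometries. Within channel 2, H6-C5 is further along than C4-H7 at the transition state of channel 2, and C6-H6 and H6-C5 are about equally far along at the transition state of channel 2. Within channel 1, at the transition state of channel 1, H3-C5 is further along than C4-H7, and at the transition state of channel 1, C7-H7 is less advanced than C3-H3. For the H7 transfer of channel 1, at the transition state of channel 1, C7-H7 and C4-H7 are about equally far along. On overall position, the transition state is central in both channels, and the mean share of their change in bond order that the four forming and breaking bonds have made at the transition state of channel 1, 53%, and that at the transition state of channel 2, 55%, are about the same. Evenness of the four changes is a separate question: the synchronicity at the transition state of channel 2, 0.90, is larger than that at the transition state of channel 1, 0.79.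

The barriers side by side: the barrier in electronic energy at B3LYP-D3/TZVP in the gas phase (above the separate reactants, each as the data set optimised it on its own) of channel 2 lies 1.8 kcal/mol above that of channel 1. The computed verdict on the pair is that channel 1 and channel 2 lie too close to name a winner. On the product side, the reaction energy in electronic energy at B3LYP-D3/TZVP in the gas phase (between the molecules of the two sides, each as the data set optimised it on its own) on channel 2, 14.5 kcal/mol, is higher than that on channel 1, 12.7 kcal/mol.

C4-H7 and C7-H7 appear in both channels. For the forming one, C4-H7 at the transition state of channel 1, 1.51 Å, is longer than that bond at the transition state of channel 2, 1.40 Å. And how does the C7-H7 distance at the transition state go with the barrier?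

In this pair the lower barrier in electronic energy at B3LYP-D3/TZVP in the gas phase goes with the shorter C7-H7 distance at the transition state. A second calculation, at the more reliable ωB97M-V/def2-TZVP//B3LYP-D3(BJ)/def2-SVP and with each molecule at its lowest located minimum, gives barriers of 60.4 kcal/mol in place of 58.2 kcal/mol and 61.6 kcal/mol in place of 56.4 kcal/mol. By those values the one that had 58.2 kcal/mol has the lower barrier, the reverse of the order found above.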